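`C[SiH:5](C)[CH2:4]/[CH:6]=[CH:3]/c1cc(F)cc(F)c1`

The question is what one group on C3 does to a silicon shift in two reactants that match everywhere else. Which bond at silicon answers to the exchange of that group at the transition state, the forming one or the breaking one?

The 3,5-difluorophenyl member reacts as `C[SiH:5](C)[CH2:4]/[CH:6]=[CH:3]/c1cc(F)cc(F)c1>>C[SiH:5](C)[C@H:3](c1cc(F)cc(F)c1)[CH:6]=[CH2:4]`. The isobutyl member, with the same labels, reacts as `CC(C)C/[CH:3]=[CH:6]/[CH2:4][SiH:5](C)C>>CC(C)C[C@H:3]([CH:6]=[CH2:4])[SiH:5](C)C`. In both, Si5 carries two methyl groups and a hydrogen, and it sits on C4 at one end of the chain C4, C6, C3. It ends on C3 at the other end of that chain: Si5-C3 forms and Si5-C4 breaks, C4-C6 rises to a double bond and C6-C3 drops to a single bond. The exchanged group stands directly on C3, an atom that gains a bond to silicon. That leaves several questions open. How high is the barrier for each member? How long are the two bonds at silicon at each transition state, and how far has each come? Where does the step end?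

One convention covers the energies: unless something else is named, an energy here is an electronic energy at ωB97M-V/def2-TZVP on geometries from B3LYP-D3(BJ)/def2-SVP in the gas phase, and a barrier is counted from the reactant at its lowest located minimum. In the calculation, from the isobutyl member to the 3,5-difluorophenyl member the barrier in electronic energy above the reactant at its lowest located minimum at ωB97M-V/def2-TZVP//B3LYP-D3(BJ)/def2-SVP in the gas phase goes down by 1.8 kcal/mol, from 48.9 kcal/mol to 47.1 kcal/mol.

Now the two transition states. The transition state is central in both members. For the bonds, by bond order is meant the Wiberg bond order in the IAO basis, at B3LYP-D3(BJ)/def2-SVP.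

The group stands on C3. The next bond to ask about is the one that forms at that atom, Si5-C3. How long is it in each member? Si5-C3 at the transition state of the 3,5-difluorophenyl member, 2.41 Å, is longer than that bond at the transition state of the isobutyl member, 2.36 Å. And how far has it come? The share of its change in bond order that Si5-C3 has made at the transition state of the isobutyl member, 28%, and that at the transition state of the 3,5-difluorophenyl member, 25%, are about the same.

Then comes the bond that breaks at the other end of the chain, Si5-C4. What is its length at each saddle point? Si5-C4 at the transition state of the isobutyl member, 2.35 Å, is shorter than that bond at the transition state of the 3,5-difluorophenyl member, 2.47 Å. What share of its change has it made? The share of its change in bond order that Si5-C4 has made at the transition state of the isobutyl member, 75%, is smaller than that at the transition state of the 3,5-difluorophenyl member, 82%.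

Which of the two bonds at silicon has travelled the greater share within each member? At the transition state of the isobutyl member, Si5-C3 is less advanced than Si5-C4, and at the transition state of the 3,5-difluorophenyl member, Si5-C3 is less advanced than Si5-C4. The two lengths can also be read inside each structure. Si5-C3 at the transition state of the isobutyl member, 2.36 Å, and Si5-C4, 2.35 Å, are about the same. Si5-C4 at the transition state of the 3,5-difluorophenyl member, 2.47 Å, is longer than Si5-C3, 2.41 Å.

The end of the step comes next, with the vinyl product on each side. The reaction energy in electronic energy between the separate, relaxed molecules of the two sides at ωB97M-V/def2-TZVP//B3LYP-D3(BJ)/def2-SVP in the gas phase for the isobutyl member, 2.6 kcal/mol, and that for the 3,5-difluorophenyl member, 3.5 kcal/mol, are about the same. The calculation also has a pair of barriers at the geometry's own level: the barrier in electronic energy above the reactant at its lowest located minimum at B3LYP-D3(BJ)/def2-SVP in the gas phase for the isobutyl member, 51.3 kcal/mol, is higher than that for the 3,5-difluorophenyl member, 47.5 kcal/mol.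

Which distance at the transition state goes with the barrier in this pair?

In this pair the lower barrier in electronic energy above the reactant at its lowest located minimum at ωB97M-V/def2-TZVP//B3LYP-D3(BJ)/def2-SVP in the gas phase goes with the longer Si5-C4 distance at the transition state.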